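In `C([CH:5]=[CH2:2])Oc1c(c(O)c(C(=O)CCc2ccccc2)c([c:4]1)O)C>>c1ccc(CCC(=O)c2c(O)c(c3[c:4](c2O)[CH2:2][CH:5]CO3)C)cc1`, the ring carbon C4 lies between a carbon bearing a hydroxyl group and a carbon bearing the ether oxygen of the allyl group. A methylene group joins that oxygen to C5, the inner alkene carbon, and C2 is the terminal methylene end of the alkene. As drawn, the step is a closure of a six-membered ring by an aryl radical onto an allyl group. One bond forms, C2-C4, and C2-C5 drops to a single bond; the drawn product carries its unpaired electron on C5.

From the structures one would expect a very reactive aryl radical at C4. The forecaster reasoned that the step would trade a weak carbon-carbon pi bond for a strong aryl-carbon sigma bond, and it expected a strongly exothermic step with a small intrinsic barrier. The forecaster thought the tether would add a cost, since the allyl arm would have to rotate to bring C2 near the radical orbital. The forecaster judged the ring substituents too remote to matter, mistakenly counting as remote a hydroxyl group that is ortho to C4, and it expected a further cost in moving the arm from its resting arrangement. The forecaster reasoned that an early transition state would leave C2-C4 long, and it expected the ring to pull the two atoms in a little.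

How far apart are the two carbons in the optimised structures? The saddle point has C2-C4 at 2.35 Å at the saddle, and the product side has C2-C4 of length 1.51 Å at the end of the path. On the forming bond, the blind forecast of 2.27 Å for C2-C4 at the transition state was 0.08 Å too short. The alkene carbons show a C2-C5 length of 1.32 Å at the reactant end of the path, then a C2-C5 distance of 1.34 Å at the saddle point and a C2-C5 distance of 1.48 Å at the product end.

What is the barrier? Barriers start from the minimum on the reactant side, in gas-phase electronic energy. The neural network potential OrbMol v2 yielded energies and structures. For this closure the computation gives a 6.8 kcal/mol barrier. The blind guess of 9.5 kcal/mol for the barrier proved 2.7 kcal/mol too high. The overall balance of the step is a reaction energy of -42.7 kcal/mol, between the path's two minima. The path was followed from a single starting conformer. The potential stands in for ωB97M-V with def2-TZVPD.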